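`COc1ccc([S@@:7](=O)[O:5][CH2:9][C:8]#[C:2]C)cc1`

Bond to make: C2-S7; bond to break: C9-O5; reaction as drawn: `COc1ccc([S@@:7](=O)[O:5][CH2:9][C:8]#[C:2]C)cc1>>COc1ccc([S:7](=O)([C:2](C)=[C:8]=[CH2:9])=[O:5])cc1`. The step drawn here, read from left to right, is a [2,3] rearrangement of a propargyl sulfinate to an allenyl sulfone.

Left side, sulfur end: S7 is drawn as a stereocentre and carries three groups, namely an aryl ring with a methoxy group para to the sulfur, an unlabelled oxo oxygen, and O5. O5 is singly bonded to S7 and to C9, a methylene carbon. C9 is attached to C8, C8 is triple-bonded to C2, and C2 carries a methyl group. That makes an open chain of five atoms, with S7 at one end and C2 at the other, and these two chain ends are the atoms that have to bond to each other. Neither side of the reaction has a formal charge as drawn. At the saddle point the reacting atoms form a ring of five atoms.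

Right side, what is new: the C2-S7 bond joins the sulfur to the carbon that bears the methyl group, and O5 has lost its link to C9 and sits on S7 alone. O5-S7 rises to a double bond, which gives S7 two doubly bonded oxygens and no stereo mark. C8-C9 rises to a double bond, and C2-C8, triple on the left, is a double bond on the right. C8 now carries two double bonds as the centre of an allene, with C9 as its terminal methylene.

Both barriers are electronic energies in the gas phase, counted from the reactant at its lowest located minimum, on geometries from B3LYP-D3(BJ)/def2-SVP. 31.0 kcal/mol at M06-2X/def2-TZVP, 27.6 kcal/mol at ωB97M-V/def2-TZVP: this step's barrier moves by -3.4 kcal/mol between the two. The moves of 85 steps computed alike in its class have the median -2.7 kcal/mol; eight of ten moves range from -3.8 kcal/mol to -1.9 kcal/mol: this step lies inside that span. Take the barrier at M06-2X/def2-TZVP of a next step computed alike and add the median of its class; the barrier at ωB97M-V/def2-TZVP should lie within 1.1 kcal/mol of that: eight of ten or more of the counted steps lay inside. Left as they are, this step's two barriers are 3.4 kcal/mol apart; the sum with the median, 28.3 kcal/mol, is 0.7 kcal/mol off, within the allowance. None of the 85 steps counted is this step.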